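Which bonds change between which labelled atoms in the step `CN(C)C(=O)[C:6]1=[CH:7][CH:3]=[CH:9][C@H:2]1[SiH:8](C)C>>CN(C)C(=O)[C@:6]1([SiH:8](C)C)[CH:7]=[CH:3][CH:9]=[CH:2]1`, and what does each reacting atom bear on either side of it?

In the reactant, `CN(C)C(=O)[C:6]1=[CH:7][CH:3]=[CH:9][C@H:2]1[SiH:8](C)C`, C2 carries one hydrogen and the dimethylsilyl group, whose silicon atom is Si8; Si8 itself carries two methyl groups and one hydrogen. The neighbouring ring atom C6 carries the dimethylamide group through its carbonyl carbon and has no hydrogen. C7, C3 and C9 each carry one hydrogen and no other group. As drawn, from left to right, this step is a [1,5]-sigmatropic shift of a silyl group around a cyclopentadiene ring.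

The ring of the reactant has five carbon atoms, in the order C2, C6, C7, C3, C9, and its two double bonds are C6-C7 and C3-C9. C2 is its one saturated atom, and it stands directly beside C6, the ring carbon that bears the amide. The silyl group leaves C2 and arrives at C6: Si8-C6 forms and Si8-C2 breaks, one bond of each kind. In the ring, the double bonds change places. C6-C7 drops to a single bond and C3-C9 drops to a single bond, while C2-C9 rises to a double bond and C7-C3 rises to a double bond. Silicon keeps its hydrogen and its two methyl groups throughout. What is new in the product, `CN(C)C(=O)[C:6]1([SiH:8](C)C)[CH:7]=[CH:3][CH:9]=[CH:2]1`, is a saturated C6 that bears both the silyl group and the amide, and a doubly bonded C2 that bears hydrogen alone.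

On geometries from B3LYP-D3(BJ)/def2-SVP throughout: electronic energies in the gas phase, with barriers from the reactant at its lowest located minimum. Between B3LYP-D3(BJ)/def2-SVP and ωB97M-V/def2-TZVP this step's barrier moves by -2.5 kcal/mol: from 17.3 kcal/mol to 14.8 kcal/mol. Among the 212 steps of its class computed alike the median move is -1.7 kcal/mol; between -2.6 kcal/mol and -1.3 kcal/mol lie eight of ten: this step lies inside that span. What to allow for on a next step of this class computed alike: 0.9 kcal/mol around the barrier at B3LYP-D3(BJ)/def2-SVP with the class's median added, as in eight of ten or more of these steps. This step's own sum, 15.6 kcal/mol, misses its barrier at ωB97M-V/def2-TZVP by 0.8 kcal/mol: within the allowance.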